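The two reactants are `O=[C:5](O)[OH:7]` and `C[C:4](N)=[O:1]`. In the first, C5 carries a doubly bonded oxygen and two hydroxyl groups, and O7 is the oxygen of one of these hydroxyl groups. In the second, C4 carries a methyl group, an amino group and the doubly bonded oxygen O1. The product `C[C:4](N)([OH:7])[O:1][C:5](=O)O` keeps all of these groups. C4 now bears four substituents: the methyl group, the amino group, the hydroxyl group of O7, and O1, which bridges to C5. Four bonds take part. C4-O7 forms, O1-C5 forms, C5-O7 breaks, and C4-O1 drops to a single bond. The reacting atoms C4, O1, C5 and O7 close a ring of four atoms at the transition state. O7 keeps its hydrogen on both sides of the equation, so only bonds between carbon and oxygen are redrawn.

The forecaster reasoned that the amino group on C4 would make this carbon a poor target for the incoming O7. It reasoned that the same amino group would push electron density onto O1. The forecaster judged that C5 should accept an attack by O1 readily with its three oxygens. The path was therefore expected to open with O1 binding to C5, and the forecaster thought that O7 would swing from C5 to C4 only afterward. From this the forecaster inferred a path in two stages over a single transition state. That transition state was expected to lie around the middle of the transfer. The forecaster argued that an uncatalysed closure of four centres should be costly, that giving up the amide's delocalisation would add to the cost, and that the adduct would offer a weak driving force.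

Two conventions come before the numbers. Throughout, energies are given in electronic energy at B3LYP-D3(BJ)/def2-SVP in the gas phase, unless something else is named, and a barrier is counted from the complex of the two partners. Further, the bond orders are of Wiberg's kind, in the IAO basis and the charges are IAO charges.

At the reactant end of the stretch, the thing to look at is where O1 stands relative to C5 and O7 relative to C4: at 1% of the stretch of the path in which the bonds change the electronic energy at B3LYP-D3(BJ)/def2-SVP in the gas phase is 19.4 kcal/mol above the complex of the two partners, with C4-O7 at 2.41 Å (bond order 0.01), O1-C5 at 2.12 Å (0.09), C5-O7 at 1.36 Å (1.02). Where does the top of the path lie? On that question, the blind forecast that the transition state would be central holds: judged by how far the bond changes have come, the transition state is central. The calculation gives a barrier of 57.0 kcal/mol in electronic energy above the complex of the two partners at B3LYP-D3(BJ)/def2-SVP in the gas phase. On the same geometries it gives a barrier of 55.8 kcal/mol in electronic energy above the complex of the two partners at ωB97M-V/def2-TZVP//B3LYP-D3(BJ)/def2-SVP in the gas phase. As for the height, the blind forecast of 40.0 kcal/mol for the barrier in electronic energy above the complex of the two partners at B3LYP-D3(BJ)/def2-SVP in the gas phase came out 17.0 kcal/mol too low.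

Do the bonds change one after the other? On the sequence, the blind forecast that O1-C5 would change before C4-O7 along the path has the numbers leaning for it: at the reactant end they put O1-C5 ahead, though not by enough on every measure for a firm call. On the shape of the path, the forecast that the path would run in two stages does not hold: the path runs in one stage.

What remains to inspect is the product end, where O7 is to be found on C4 and O1 links the two carbons: at 99% of the stretch of the path in which the bonds change the electronic energy at B3LYP-D3(BJ)/def2-SVP in the gas phase is 24.7 kcal/mol above the complex of the two partners, with C4-O7 at 1.43 Å (bond order 0.92), O1-C5 at 1.36 Å (0.99), C5-O7 at 2.29 Å (0.03).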